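`CC(C)/[CH:3]=[S+:2]/[O-:5].FC(F)(F)[CH:7]=[CH2:9]`

Start, class, with a ring of five atoms, the ring in which the bonds of this step change. Going round it you meet C3, S2, O5, C9 and C7, and then C3 again. Here is the reaction as drawn: `CC(C)/[CH:3]=[S+:2]/[O-:5].FC(F)(F)[CH:7]=[CH2:9]>>CC(C)[C@H:3]1[S:2][O:5][CH2:9][C@H:7]1C(F)(F)F`.

What do you read off the left-hand side? There are two molecules. One is `CC(C)/[CH:3]=[S+:2]/[O-:5]`. Its C3 carries an isopropyl group and one hydrogen, and a double bond joins it to S2. S2 has a formal positive charge and carries O5, which has a formal negative charge. So you have a chain of three atoms, C3, S2 and O5. The other molecule is `[CH2:9]=[CH:7]C(F)(F)F`. Its C7 carries the trifluoromethyl group, and a double bond joins it to C9, a methylene end.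

Now look at the right-hand side, `CC(C)[C@H:3]1[S:2][O:5][CH2:9][C@H:7]1C(F)(F)F`. The formal charges are gone, and the chain and the alkene have become one ring. S2 is bonded to C3 and O5, O5 to C9, C9 to C7, and C7 to C3. The isopropyl group stays on C3 and the trifluoromethyl group stays on C7, so these two substituted carbons are neighbours in the ring. Two bonds form, C3-C7 and O5-C9. C3-S2 drops to a single bond, and so does C7-C9.

As drawn, from left to right, this step is a 1,3-dipolar cycloaddition of a sulfine (a thiocarbonyl oxide) to an alkene. The calculation describes its transition state as endo.

Three things are open, and you should keep them in mind as we walk. Where on the path does the transition state lie? How high is it? And do the two new bonds change together or one after the other?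

You need two conventions for the walk. Energies are given in electronic energy at B3LYP-D3(BJ)/def2-SVP in the gas phase, unless something else is named, and a barrier is counted from the complex of the two partners. Bond orders are Wiberg bond orders in the IAO basis.

Begin at the reactant side and put your eye on the two gaps that are to become bonds. At 26% of the stretch of the path in which the bonds change the electronic energy at B3LYP-D3(BJ)/def2-SVP in the gas phase is 9.5 kcal/mol above the complex of the two partners, with C3-C7 at 2.60 Å (bond order 0.10), O5-C9 at 2.31 Å (0.15).

Walk on to the saddle point. Where does it lie? The transition state lies at 52% of the stretch of the path in which the bonds change. Judged by how far the bond changes have come, the transition state is early.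

How high is it? The calculation gives a 15.0 kcal/mol barrier in electronic energy above the complex of the two partners at B3LYP-D3(BJ)/def2-SVP in the gas phase. Right beside it stands a 23.6 kcal/mol barrier in electronic energy above the complex of the two partners at ωB97M-V/def2-TZVP//B3LYP-D3(BJ)/def2-SVP in the gas phase.

Now take the question on the two new bonds. Do they change together, or one after the other? Along the path the bonds change in one stage. C3-C7 reaches half of its change at 61% of the stretch of the path in which the bonds change. O5-C9 reaches half of its change at 58% of that stretch.

Make one more stop on the far side of the saddle point, and look again at the same two bonds of the ring. At 99% of the stretch of the path in which the bonds change the electronic energy at B3LYP-D3(BJ)/def2-SVP in the gas phase is 18.4 kcal/mol below the complex of the two partners, with C3-C7 at 1.77 Å (bond order 0.90), O5-C9 at 1.47 Å (0.94). At 99% of that stretch the path is not yet at its end: the energy there lies 14.4 kcal/mol above the minimum at the product end of the path. The step comes out with a -32.8 kcal/mol reaction energy in electronic energy between the minima at the two ends of the path at B3LYP-D3(BJ)/def2-SVP in the gas phase. The def2-SVP basis is too small for the bonds of oxidised sulfur. With the geometries unchanged, a better level, ωB97M-V/def2-TZVP, gives this step a reaction energy of -26.7 kcal/mol.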